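`Clc1ccc([C:7]2=[CH:8][CH:4]=[CH:6][C@H:3]2[SiH3:2])cc1`

Take a ring of five carbon atoms and look at what sits on it. C3 carries the silyl group, Si2, and one hydrogen. Its ring neighbour C7 carries the chlorophenyl group and has a double bond to C8. The other double bond of the ring joins C4 and C6, and C6 closes the ring back to C3.

Here is the reaction as drawn: `Clc1ccc([C:7]2=[CH:8][CH:4]=[CH:6][C@H:3]2[SiH3:2])cc1>>Clc1ccc([C@@:7]2([SiH3:2])[CH:3]=[CH:6][CH:4]=[CH:8]2)cc1`

As drawn, from left to right, this step is a [1,5]-sigmatropic shift of a silyl group around a cyclopentadiene ring.

What has happened to the ring on the right-hand side? You find the silyl group and the chlorophenyl group side by side on C7, and C3 keeps its one hydrogen. C3 and C7 are direct neighbours, so silicon has moved by one ring position. Now list the bonds, because every one of them belongs to this single event. Si2-C7 forms and Si2-C3 breaks. C3-C6 rises to a double bond, and so does C8-C4. C7-C8 drops to a single bond, and so does C4-C6. One bond forms, one breaks, and the two double bonds of the ring move round by one position.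

So what is open? There are three questions for you to keep in mind. How high is the climb? Where on the path does the transition state lie? And do Si2-C3 and Si2-C7 change together, or one after the other?

One convention for all the energies to come: energies are given in electronic energy at B3LYP-D3(BJ)/def2-SVP in the gas phase, unless something else is named, and a barrier is counted from the minimum at the reactant end of the path. And for the bonds, the bond orders are of Wiberg's kind, in the IAO basis.

Now walk the path from the reactant end. Look at Si2 and its two ring carbons, C3 and C7: at 24% of the stretch of the path in which the bonds change the electronic energy at B3LYP-D3(BJ)/def2-SVP in the gas phase is 8.8 kcal/mol above the minimum at the reactant end of the path, with Si2-C7 at 2.45 Å (bond order 0.11), Si2-C3 at 1.98 Å (0.73).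

How high is the summit, then? The calculation puts it at a 17.2 kcal/mol barrier in electronic energy above the minimum at the reactant end of the path at B3LYP-D3(BJ)/def2-SVP in the gas phase. Beside that number stands a 14.5 kcal/mol barrier in electronic energy above the minimum at the reactant end of the path at ωB97M-V/def2-TZVP//B3LYP-D3(BJ)/def2-SVP in the gas phase.

Where does the summit lie? The transition state comes at 56% of the stretch of the path in which the bonds change. Judged by how far the bond changes have come, the transition state is central. And what shape does the whole profile have? The path has a single stage.

Next, the question of order. Where does each of the two silicon bonds reach its midpoint? Si2-C7 is half changed at 54% of the stretch of the path in which the bonds change, and Si2-C3 is half changed at 54% of that stretch.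

Now go past the summit and look at the same two bonds once more. Where does silicon stand here? At 99% of the stretch of the path in which the bonds change the electronic energy at B3LYP-D3(BJ)/def2-SVP in the gas phase is 9.1 kcal/mol above the minimum at the reactant end of the path, with Si2-C7 at 1.97 Å (bond order 0.71), Si2-C3 at 2.56 Å (0.08). For the step as a whole the calculation gives a 7.7 kcal/mol reaction energy in electronic energy between the minima at the two ends of the path at B3LYP-D3(BJ)/def2-SVP in the gas phase.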